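`C/[N:7]=[C:6](\c1ccc(Br)cc1)[O:2][c:3]1ccccc1`

A methyl group on N7, a para-bromophenyl ring on C6 and a phenyl ring that joins O2 through its carbon C3: these are the groups at the reacting atoms of `C/[N:7]=[C:6](\c1ccc(Br)cc1)[O:2][c:3]1ccccc1>>C[N:7]([C:6](c1ccc(Br)cc1)=[O:2])[c:3]1ccccc1`. The step drawn here, read from left to right, is a Chapman rearrangement.

What is the molecule on the left? It is an imidate: C6 bears a double bond to N7 and a single bond to O2. N7 has two neighbours, C6 and the methyl carbon. O2 stands between two carbons, C6 and C3. The bromine on the ring at C6 lies opposite the ring carbon bonded to C6.

What is the molecule on the right? It is an amide, an isomer of the imidate, with C6 as its carbonyl carbon and O2 as its carbonyl oxygen. N7 is the amide nitrogen, and it bears three carbons and no hydrogen: the methyl carbon, C6 and C3.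

Which bonds are new on the right, and which are gone? C3-N7 forms, joining the phenyl ring directly to nitrogen. C3-O2 breaks, and on the right O2 has no bond to that ring. Beside these two changes, O2-C6 rises to a double bond and C6-N7 drops to a single bond.

How are the two ends of the new bond related on the left? C3 and N7 are linked there through a chain of two atoms, O2 and C6. C3 itself is a ring carbon with two ring neighbours and no hydrogen, and it passes from O2 to N7.

Electronic energies in the gas phase are used throughout; only the level of the energy changes: the geometries are those of B3LYP-D3(BJ)/def2-SVP; reaction energies are differences between the reactant and the product, each at its lowest located minimum. This step's reaction energy is -22.4 kcal/mol at B3LYP-D3(BJ)/def2-SVP and -21.0 kcal/mol at B3LYP-D3(BJ)/def2-TZVP, a shift of +1.4 kcal/mol. For this class (151 counted steps), the median shift is +1.0 kcal/mol, with eight of ten between +0.2 kcal/mol and +1.6 kcal/mol; this step, one of those counted, lies inside that span. With a further step of this class in hand, the reaction energy at B3LYP-D3(BJ)/def2-TZVP is estimated as the one at B3LYP-D3(BJ)/def2-SVP plus 1.0 kcal/mol, allowing 0.8 kcal/mol, as far as that span reaches from the median; that margin is on the change of level alone. This step by the rule: -22.4 kcal/mol plus 1.0 kcal/mol comes to -21.4 kcal/mol; the calculation at B3LYP-D3(BJ)/def2-TZVP has -21.0 kcal/mol; 0.4 kcal/mol apart, inside the margin.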